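As drawn, `[CH2:5]=[CH:8][C:6](=[CH2:4])Cl` carries its chlorine on C6, an inner carbon of the diene, and C4 is the methylene end bonded to that carbon. The other methylene end, C5, is bonded to C8, which bears a hydrogen. In `[O:7]=[CH:3]C1CC1` the cyclopropyl group is attached to C3, the aldehyde carbon, and C3 is double-bonded to O7.

The two molecules can join in two ways, and the fork lies in which diene end meets which aldehyde atom. On the meta paths C4-C3 and C5-O7 form, as the endo member shows: `Cl[C:6]([CH:8]=[CH2:5])=[CH2:4].C1CC1[CH:3]=[O:7]>>Cl[C:6]1=[CH:8][CH2:5][O:7][C@@H:3](C2CC2)[CH2:4]1`. On the para paths C5-C3 and C4-O7 form, again in the endo member: `Cl[C:6]([CH:8]=[CH2:5])=[CH2:4].C1CC1[CH:3]=[O:7]>>Cl[C:6]1=[CH:8][CH2:5][C@H:3](C2CC2)[O:7][CH2:4]1`. On each path C6-C8 rises to a double bond, C3-O7 drops to a single bond, and C4-C6 and C5-C8 drop to single bonds. Each transition state has the reacting atoms in a ring of six atoms. Each way of joining divides again by the names endo and exo. The meta paths lead to `ClC1=CCO[C@@H](C2CC2)C1` (endo) and `ClC1=CCO[C@H](C2CC2)C1` (exo), and the para paths to `ClC1=CC[C@H](C2CC2)OC1` (endo) and `ClC1=CC[C@@H](C2CC2)OC1` (exo). Within each pair the drawn products are mirror images, and the hand shown is arbitrary, since each path gives both enantiomers.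

The forecaster reasoned that the chlorine would donate lone-pair density into the adjacent double bond and that C4 would be the most electron-rich end of the diene. It reasoned that C3 would be the electrophilic end of the aldehyde and that O7 would be the nucleophilic end. The forecaster expected that the carbon-carbon bond would advance ahead of the carbon-oxygen bond and that C4 with C3 would be the best matched pairing. The forecaster argued that the para paths would force C4 onto O7 and would be electronically mismatched. It thought that the cyclopropyl group could make a weak attractive contact with the diene in the endo placement. The forecaster judged that the meta pair would lie below the para pair, and that endo would lie just below exo within each pair.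

What follows is electronic energy at ωB97M-V/def2-TZVP on geometries from B3LYP-D3(BJ)/def2-SVP in the gas phase wherever nothing else is named, with each barrier counted from the separated molecules. On the four barriers, the blind forecast that the barriers would rise in the order the endo meta path, the exo meta path, the endo para path and the exo para path holds: in rising order of the barrier in electronic energy above the separated molecules at ωB97M-V/def2-TZVP//B3LYP-D3(BJ)/def2-SVP in the gas phase: the endo meta path, 27.1 kcal/mol; the exo meta path, 28.7 kcal/mol; the endo para path, 29.9 kcal/mol; the exo para path, 31.3 kcal/mol.

The endo meta path is favoured over the exo meta path, of the paths computed, and the barrier in electronic energy above the separated molecules at ωB97M-V/def2-TZVP//B3LYP-D3(BJ)/def2-SVP in the gas phase of the exo meta path lies 1.6 kcal/mol above that of the endo meta path. Across the fork between the two endo members, the barrier in electronic energy above the separated molecules at ωB97M-V/def2-TZVP//B3LYP-D3(BJ)/def2-SVP in the gas phase of the endo meta path lies 2.8 kcal/mol below that of the endo para path. The four paths span a range of 4.2 kcal/mol between the lowest and the highest value of the barrier in electronic energy above the separated molecules at ωB97M-V/def2-TZVP//B3LYP-D3(BJ)/def2-SVP in the gas phase in the series.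

The saddle points themselves come next. The charges are IAO charges and the bond orders are of Wiberg's kind, in the IAO basis, at B3LYP-D3(BJ)/def2-SVP. The transition state is central in all four paths. Take the meta bonds: C4-C3 has covered 48% of the way to its product bond order at the transition state of the endo meta path, and C5-O7 has covered 38% of the way to its product bond order. The exo meta structure carries the same two bonds: C4-C3 has covered 46% of the way to its product bond order at the transition state of the exo meta path, and C5-O7 has covered 37% of the way to its product bond order. On the para side the new bonds are C5-C3 and C4-O7: C5-C3 has covered 47% of the way to its product bond order at the transition state of the endo para path, and C4-O7 has covered 41% of the way to its product bond order. The exo para structure has the same pair: C5-C3 has covered 44% of the way to its product bond order at the transition state of the exo para path, and C4-O7 has covered 40% of the way to its product bond order. At the transition state of the exo para path, C5-C3 and C4-O7 are about equally far along.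

The charges of the two endo structures can be set beside one another. The diene ends of the endo meta structure carry -0.31 e on C4 at the transition state of the endo meta path and -0.12 e on C5. Its aldehyde atoms carry 0.18 e on C3 and -0.44 e on O7. The diene ends of the endo para structure carry -0.29 e on C5 at the transition state of the endo para path and -0.14 e on C4. Its aldehyde atoms carry 0.17 e on C3 and -0.43 e on O7.

Beyond the saddle points stand the products: in rising order of the reaction energy in electronic energy between the separate, relaxed molecules of the two sides at ωB97M-V/def2-TZVP//B3LYP-D3(BJ)/def2-SVP in the gas phase: the endo meta path, -25.6 kcal/mol, and the exo meta path, -25.6 kcal/mol, and the endo para path, -25.2 kcal/mol, and the exo para path, -25.2 kcal/mol, about the same.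

The meta pair also has a 22.3 kcal/mol barrier in electronic energy above the separated molecules at B3LYP-D3(BJ)/def2-SVP in the gas phase on the endo meta path and a 24.1 kcal/mol barrier in electronic energy above the separated molecules at B3LYP-D3(BJ)/def2-SVP in the gas phase on the exo meta path. The para pair has a 25.1 kcal/mol barrier in electronic energy above the separated molecules at B3LYP-D3(BJ)/def2-SVP in the gas phase on the endo para path and a 26.8 kcal/mol barrier in electronic energy above the separated molecules at B3LYP-D3(BJ)/def2-SVP in the gas phase on the exo para path.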